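The reactant `C/[CH:1]=[C:6](C)\[C:2](N)=[CH:8]\N` is an open chain of four conjugated carbons, C1, C6, C2 and C8. C1 is a terminal alkene carbon that carries a methyl group and one hydrogen. Its neighbour C6 carries a second methyl group. C2 carries an amino group, and the other terminal carbon, C8, carries an amino group and one hydrogen. In the product `C[C:6]1=[C:2](N)[CH:8](N)[CH:1]1C` the same four carbons make up a four-membered ring. C8-C1 forms and closes that ring. C6-C1 drops to a single bond, C2-C8 drops to a single bond, and C2-C6 rises to a double bond. No bond breaks, and the reacting atoms form a ring of four atoms at the transition state.

From the structures alone the forecaster reasoned that the electrons would reorganise through the whole four-carbon system at once, so that a single transition state should suffice. The forecaster argued that closing a conjugated chain to a small ring should cost energy. It reasoned that the transition state should therefore lie toward the product side. For the height of the barrier, the forecaster assumed a reference value for an unsubstituted closure of this kind. It expected the two amino groups and the methyl group on C1 to bring that value down somewhat.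

Two conventions are needed to follow the path. For the energies, barriers are counted from the minimum at the reactant end of the path; unless something else is named they are given in electronic energy, in the gas phase, at B3LYP-D3(BJ)/def2-SVP. For the bonds, bond orders are Wiberg bond orders in the IAO basis.

The quantity to watch along the path is the distance between the two terminal carbons, and with it the bond order of the new ring bond. At the middle of the bond-changing stretch, where the terminal carbons still stand apart, the calculation gives the following state of the molecule: at 50% of the stretch of the path in which the bonds change the electronic energy at B3LYP-D3(BJ)/def2-SVP in the gas phase is 32.7 kcal/mol above the minimum at the reactant end of the path, with C8-C1 at 2.30 Å (bond order 0.37).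

Where does the top of the profile lie? According to the calculation, the transition state lies at 58% of the stretch of the path in which the bonds change. On that position, the blind forecast that the transition state would be late does not hold: judged by how far the bond changes have come, the transition state is central.

The height of that point is the next question. The calculation gives a 33.5 kcal/mol barrier in electronic energy above the minimum at the reactant end of the path at B3LYP-D3(BJ)/def2-SVP in the gas phase. On the same geometries the second method gives a 35.6 kcal/mol barrier in electronic energy above the minimum at the reactant end of the path at ωB97M-V/def2-TZVP//B3LYP-D3(BJ)/def2-SVP in the gas phase. On the height, the blind forecast of 35.0 kcal/mol for the barrier in electronic energy above the minimum at the reactant end of the path at B3LYP-D3(BJ)/def2-SVP in the gas phase came out 1.5 kcal/mol too high, which counts as a hit.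

Beyond the top, the thing to look at is again the ring bond between the terminal carbons and the energy that goes with it. On the product side of the profile, at 77% of the stretch of the path in which the bonds change the electronic energy at B3LYP-D3(BJ)/def2-SVP in the gas phase is 27.8 kcal/mol above the minimum at the reactant end of the path, with C8-C1 at 1.96 Å (bond order 0.72).

What remains is the form of the profile between the two ends. On that question, the blind forecast that the path would run in one stage holds: the path runs in one stage.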